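`Fc1c(F)c(F)c([C:8]2=[CH:3][CH2:4][CH2:2]2)c(F)c1F>>Fc1c(F)c(F)c([C:8]([CH:3]=[CH2:4])=[CH2:2])c(F)c1F`

`O=C(C(F)(F)F)[C:8]1=[CH:3][CH2:4][CH2:2]1>>O=C(C(F)(F)F)[C:8]([CH:3]=[CH2:4])=[CH2:2]`

The two reactions drawn here belong to one class: read from left to right, each is an electrocyclic ring opening of a cyclobutene.

The two structures differ in a single group, the one on C8. The pentafluorophenyl member carries there a benzene ring with five fluorine atoms, bound through the one ring carbon that bears no fluorine. The trifluoroacetyl member carries a carbonyl group, bound through the carbonyl carbon, with a trifluoromethyl group on the other side of that carbon. The remainder of each reactant is a cyclobutene, a four-membered carbon ring with one double bond. Its atoms stand in the order C8, C3, C4, C2 and back to C8; the double bond is C3-C8, C3 carries one hydrogen, and C4 and C2 are methylene carbons.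

The same bonds change in both reactions. C4-C2 breaks, and no new connection between atoms forms. C3-C8 drops to a single bond. C4-C3 rises to a double bond. C8-C2 rises to a double bond. The changed group therefore sits on an atom whose own bonds change, C8, and that atom lies next to C2, one end of the breaking bond. C8 is itself neither end of C4-C2.

The ring is gone in each product, which is an open chain of four carbons in the order C2, C8, C3, C4, with a double bond at each end of the chain. The group stays bound to the inner carbon C8, so the pentafluorophenyl member gives a diene bearing that aromatic substituent and the trifluoroacetyl member gives a diene bearing that carbonyl group.

A barrier means, for both members, the height above the reactant at its lowest located minimum; each structure is the one optimised in the gas phase, with the solvent model added by a single-point calculation; gaps of 1.0 kcal/mol or less are left uncalled; the barriers are given in electronic energy, all of them at B3LYP-D3(BJ)/def2-SVP.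

In the gas phase the barrier is 36.9 kcal/mol for the pentafluorophenyl member and 34.1 kcal/mol for the trifluoroacetyl member; the gap is 2.8 kcal/mol, and the lower barrier is the trifluoroacetyl member's.

In a conductor-like polarizable continuum model of toluene the calculation gives 36.7 kcal/mol for the pentafluorophenyl member and 33.9 kcal/mol for the trifluoroacetyl member, a gap of 2.8 kcal/mol with the trifluoroacetyl member as the lower.

Going from the gas phase to the conductor-like model of toluene, the barrier of the pentafluorophenyl member moves by -0.2 kcal/mol, that of the trifluoroacetyl member by -0.2 kcal/mol: taken as the trifluoroacetyl member's barrier less the pentafluorophenyl member's, the gap is -2.8 kcal/mol before the change and after, the same to the tenth.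

Over 177 counted pairs, made of 120 reactions of this class, the same change of medium moves a barrier by 0.1 kcal/mol in the median and a pair's gap by 0.1 kcal/mol, sizes without sign; eight of ten gaps move by 0.2 kcal/mol or less; of the 110 pairs whose gap is called in the gas phase, the order in the conductor-like model of toluene is the same in 108, the reverse in none and too close to call in 2; the count takes in this pair too.

Turning to a further pair of the class, the estimate of the gap in the conductor-like model of toluene is the gap in the gas phase, to within 0.2 kcal/mol in eight cases of ten; a barrier by itself moves by 0.1 kcal/mol in the median, no further than a gap (0.1 kcal/mol); the 0.2 kcal/mol comes from the spread of the gaps' moves and says nothing of the error of the continuum model.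

With 0.0 kcal/mol, the move of this pair's gap lies within the allowance of 0.2 kcal/mol; the trifluoroacetyl member has the lower barrier in the gas phase and in the conductor-like model of toluene alike: the order holds.

How often such an estimate holds was counted on some computed cases of the class; for further cases it may hold less often.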